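Which bonds have to be made and broken between the named atoms in `[CH3:6][OH:8].Clc1ccc([N:3]=[CH2:9])cc1>>[CH2:6]=[O:8].Clc1ccc([NH:3][CH3:9])cc1`?

As drawn, from left to right, this step is an uncatalysed transfer of two hydrogens from an alcohol to an imine.

Take the new bonds to begin with: H6-C9 forms and H8-N3 forms. Two bonds break, H6-C6 and O8-H8. Both hydrogens therefore change partners: H8 leaves oxygen for nitrogen, and H6 leaves one carbon for another carbon. Two further bonds stay in place and change their order: C6-O8 rises to a double bond, and C9-N3 drops to a single bond.

Now look at what carries these atoms. The alcohol is methanol, `[CH3:6][OH:8]`. Its carbon, C6, bears H6 and two unnamed hydrogens, and its single bond to O8 is its only bond to a heavy atom. O8 bears H8 and nothing else beyond C6.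

The imine is `[CH2:9]=[N:3]c1ccc(Cl)cc1`. Its carbon, C9, is a methylene end: it bears two unnamed hydrogens and is joined to N3 by a double bond. N3 bears no hydrogen and has its remaining bond to a benzene ring. That ring has six carbons and a chlorine on the carbon para to the attachment point. Neither the ring nor the chlorine has a bond on the list of changes.

On the right, the alcohol has become formaldehyde, `[CH2:6]=[O:8]`, in which O8 has lost its hydrogen. The imine has become the secondary amine `[CH3:9][NH:3]c1ccc(Cl)cc1`, in which N3 bears the former H8 and C9, with the former H6 as its new hydrogen, is a methyl carbon.

Both barriers count from the separated molecules, at B3LYP-D3(BJ)/def2-SVP in the gas phase, with geometries and harmonic frequencies of that level; in this class two molecules meet at the saddle point.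

Zero-point energy is what a molecule's vibrations keep at absolute zero; a barrier takes in its change from starting point to saddle point.

In electronic energy 17.2 kcal/mol, with zero-point energy 15.6 kcal/mol: this reaction's correction comes to -1.6 kcal/mol.

Over 76 counted reactions of the class: a median of -1.3 kcal/mol, -2.0 kcal/mol to -0.7 kcal/mol for four in five.

Among these reactions a correction of -1.3 kcal/mol brought the electronic barrier to the one with zero-point energy, within a margin of 0.7 kcal/mol, in at least four cases in five.

17.2 kcal/mol less 1.3 kcal/mol leaves 15.9 kcal/mol; computed: 15.6 kcal/mol; the gap, 0.3 kcal/mol, lies inside the margin. On the same geometries the more reliable ωB97M-V/def2-TZVP gives this step an electronic barrier of 28.9 kcal/mol.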